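Start with what the drawing of `N=[C:3]=[N:8]/[CH:9]=[CH:2]\N` shows. C3 is the middle carbon of a cumulated unit: on one side it carries a terminal imine nitrogen with its hydrogen, on the other it is doubly bonded to N8. N8 is attached to C9, C9 is doubly bonded to C2, and C2 bears a free amino group. The chain therefore runs C3, N8, C9, C2, and its two ends are not bonded to each other.

In the product `[H]/N=[C:3]1\[N:8]=[CH:9][CH:2]1N` they are. C2-C3 forms, and a small ring closes. C9-C2 drops to a single bond, C9-N8 rises to a double bond, and N8-C3 drops to a single bond. The imine nitrogen stays outside the ring on C3, and the amino group stays on C2, which now has four single bonds. At the saddle point the reacting atoms C2, C3, N8 and C9 form a ring of four atoms.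

The whole step written out is `N=[C:3]=[N:8]/[CH:9]=[CH:2]\N>>[H]/N=[C:3]1\[N:8]=[CH:9][CH:2]1N`. The saddle point and the minima on both sides of it were optimised at B3LYP-D3(BJ)/def2-SVP in the gas phase, and every other level is a single point on those geometries.

For somebody who wants to use such a number, the questions are practical ones. How high is the climb to this ring closure? What does the reaction energy come to? How much does each answer move when the same structures are evaluated with another functional and basis set?

One convention is needed before any energy: unless something else is named, an energy here is an electronic energy at B3LYP-D3(BJ)/def2-SVP in the gas phase, and a barrier is counted from the minimum at the reactant end of the path.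

Barriers come before anything else. The calculation finds that, with the saddle point and the minima on both sides kept as optimised at B3LYP-D3(BJ)/def2-SVP, the barrier in electronic energy above the minimum at the reactant end of the path in the gas phase comes to 60.4 kcal/mol at B3LYP/def2-SVP, 55.5 kcal/mol at ωB97M-V/def2-TZVP and 60.2 kcal/mol at B3LYP-D3(BJ)/def2-SVP.

Next, the reaction energies, in the same order of levels. The plain functional gives a reaction energy of 21.8 kcal/mol in electronic energy between the minima at the two ends of the path at B3LYP/def2-SVP//B3LYP-D3(BJ)/def2-SVP in the gas phase. The other functional with its own basis set gives a reaction energy of 13.2 kcal/mol in electronic energy between the minima at the two ends of the path at ωB97M-V/def2-TZVP//B3LYP-D3(BJ)/def2-SVP in the gas phase. The level of the geometry itself gives a reaction energy of 22.0 kcal/mol in electronic energy between the minima at the two ends of the path at B3LYP-D3(BJ)/def2-SVP in the gas phase.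

Now the shifts in the barrier against the level of the geometry. For the dispersion term, the calculation finds that at B3LYP-D3(BJ)/def2-SVP, in electronic energy, the D3(BJ) dispersion term moves the barrier, counted from the minimum at the reactant end of the path, by 0.2 kcal/mol, which counts as about the same. For the change of functional and basis set, going from B3LYP-D3(BJ)/def2-SVP to ωB97M-V/def2-TZVP//B3LYP-D3(BJ)/def2-SVP, in electronic energy in the gas phase, lowers the barrier, counted from the minimum at the reactant end of the path, by 4.7 kcal/mol.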